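Describe the path of the step `[OH-:2].C#CC[N+:5](C)(C)[CH3:1]>>[OH:2][CH3:1].C#CC[N:5](C)C` from the reactant end to the product end, and state how high its barrier is.

Start with what the structures show. N5 carries a formal positive charge and four carbon groups: the methyl carbon C1, two other methyl groups and a methylene group that links N5 to the carbon-carbon triple bond. C1 is bonded to N5 and to three hydrogens. O2 stands apart in the other reactant, `[OH-:2]`, with a formal negative charge and one hydrogen. Each reactant brings its share of the reacting atoms: O2 comes from the anion, and C1 and N5 come from the cation. The triple bond and the methylene group keep their bonds on both sides of the arrow, and so do the two other methyl groups on N5. C1 keeps its three hydrogens, and O2 keeps its one. On the product side, `[OH:2][CH3:1]` has O2 on C1, and `C#CC[N:5](C)C` has a neutral N5 with three carbon groups. Two bonds change, both at C1: O2-C1 forms and C1-N5 breaks. A cation and an anion go in, and two neutral molecules come out.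

As drawn, from left to right, this step is a bimolecular nucleophilic substitution at an onium salt by an anion. The path has a single stage.

What remains open is the energy along this path and the place of the transition state. What follows is electronic energy at B3LYP-D3(BJ)/ma-def2-SVP (with p functions on hydrogen) in a conductor-like polarizable continuum model of acetonitrile, with each barrier counted from the complex of the two partners, wherever nothing else is named; the geometries were optimised in that medium too. By bond order is meant the Wiberg bond order in the IAO basis, by charge the IAO charge.

The two bonds to read are O2-C1 and C1-N5. The point at 6% of the stretch of the path in which the bonds change has an electronic energy at B3LYP-D3(BJ)/ma-def2-SVP (with p functions on hydrogen) in a conductor-like polarizable continuum model of acetonitrile of 11.5 kcal/mol above the complex of the two partners, with 2.42 Å for O2-C1 (bond order 0.07), 1.56 Å for C1-N5 (0.86).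

Where does the transition state lie? The two forming and breaking bonds have made 43% of their change in bond order at the transition state, on average: by that measure (under 40% early, over 60% late) it is central; where it lies on the way, in per cent of the stretch, is another measure. Measured in per cent of the stretch, 44% of the stretch of the path in which the bonds change lies before the transition state.

O2-C1 and C1-N5 are the bonds to read at that same place. The point at 44% of the stretch of the path in which the bonds change has an electronic energy at B3LYP-D3(BJ)/ma-def2-SVP (with p functions on hydrogen) in a conductor-like polarizable continuum model of acetonitrile of 23.1 kcal/mol above the complex of the two partners, with 2.05 Å for O2-C1 (bond order 0.39), 1.92 Å for C1-N5 (0.50). At 44% of that stretch the path is not yet at its end: the energy there lies 38.0 kcal/mol above the minimum at the product end of the path. The step has a reaction energy of -14.9 kcal/mol at B3LYP-D3(BJ)/ma-def2-SVP (with p functions on hydrogen) in a conductor-like polarizable continuum model of acetonitrile, in electronic energy, between the minima at the two ends of the path.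

How high is the barrier of this step? The calculation finds a barrier of 23.1 kcal/mol at B3LYP-D3(BJ)/ma-def2-SVP (with p functions on hydrogen) in a conductor-like polarizable continuum model of acetonitrile, in electronic energy, above the complex of the two partners. Beside it stands a barrier of 24.7 kcal/mol at ωB97M-V/def2-TZVP//B3LYP-D3(BJ)/ma-def2-SVP (with p functions on hydrogen) in a conductor-like polarizable continuum model of acetonitrile, in electronic energy, above the complex of the two partners.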